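When people quote "the barrier" for this step, which number do they mean?

Two bonds have to change in `C[Si-:1](C)[S@@H+:6]Cc1ccccc1F>>C[SiH:1](C)[S:6]Cc1ccccc1F`: Si1-H6 forms and S6-H6 breaks. Read the drawing from left to right. Si1 carries two methyl groups and a formal negative charge. S6 carries a formal positive charge, H6 and a benzyl group whose ring has a fluorine on the carbon next to the one holding the methylene. On the right, the former H6 is bonded to Si1, S6 keeps its benzyl group, and both formal charges are gone. Si1 and S6 are joined on both sides of the arrow.

As drawn, from left to right, this step is a shift of a hydrogen from sulfur to silicon in the Lewis adduct of a silylene with a single thiol molecule, the second half of the insertion into the S-H bond, computed in the gas phase.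

Now to your question. One saddle point can be quoted as several numbers, all of them correct, and each one depends on the answers to a few questions. Which kind of energy is meant? From which point is the climb counted? Which level of theory supplies the energies, and in which medium? A barrier needs those terms stated before it can be read.

Let us fix them for this step: unless something else is named, barriers are counted from the reactant at its lowest located minimum and given in electronic energy, in the gas phase, at ωB97M-V/def2-TZVP//B3LYP-D3(BJ)/def2-SVP. On those terms, the calculation gives a barrier of 13.3 kcal/mol in electronic energy above the reactant at its lowest located minimum at ωB97M-V/def2-TZVP//B3LYP-D3(BJ)/def2-SVP in the gas phase.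

What do other methods say about the very same structures? Hold the geometries still and change only what supplies the energies. The barrier in electronic energy above the reactant at its lowest located minimum in the gas phase, always with the saddle point and the minima on both sides as optimised at B3LYP-D3(BJ)/def2-SVP, comes to 10.7 kcal/mol at B3LYP-D3(BJ)/def2-SVP, 12.5 kcal/mol at B3LYP-D3(BJ)/6-31G(d), 13.9 kcal/mol at M06-2X/6-31G(d), 11.8 kcal/mol at ωB97X-D/def2-SVP and 13.3 kcal/mol at ωB97M-V/def2-TZVP.

Those values can also be read as shifts, each against the level that produced the geometries. For the second level in that row, from B3LYP-D3(BJ)/def2-SVP to B3LYP-D3(BJ)/6-31G(d)//B3LYP-D3(BJ)/def2-SVP the barrier, counted from the reactant at its lowest located minimum, rises by 1.8 kcal/mol; both barriers are in electronic energy in the gas phase. For the third, from B3LYP-D3(BJ)/def2-SVP to M06-2X/6-31G(d)//B3LYP-D3(BJ)/def2-SVP the barrier, counted from the reactant at its lowest located minimum, rises by 3.2 kcal/mol; both barriers are in electronic energy in the gas phase. For the fourth, from B3LYP-D3(BJ)/def2-SVP to ωB97X-D/def2-SVP//B3LYP-D3(BJ)/def2-SVP the barrier, counted from the reactant at its lowest located minimum, rises by 1.1 kcal/mol; both barriers are in electronic energy in the gas phase.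

One more question stays open: what becomes of the barrier once a continuum surrounds the molecule? The calculation covers two solvents, each with two continuum models, and we can take them one at a time. Going from the gas phase to a conductor-like polarizable continuum model of acetonitrile at B3LYP-D3(BJ)/def2-SVP, in electronic energy, raises the barrier, counted from the reactant at its lowest located minimum, by 2.8 kcal/mol. With the other model of that solvent, going from the gas phase to the SMD (solvation model based on density) continuum model of acetonitrile at B3LYP-D3(BJ)/def2-SVP, in electronic energy, raises the barrier, counted from the reactant at its lowest located minimum, by 2.6 kcal/mol. Turning to the second solvent, going from the gas phase to a conductor-like polarizable continuum model of toluene at B3LYP-D3(BJ)/def2-SVP, in electronic energy, raises the barrier, counted from the reactant at its lowest located minimum, by 1.5 kcal/mol. Its other model completes the set: going from the gas phase to the SMD (solvation model based on density) continuum model of toluene at B3LYP-D3(BJ)/def2-SVP, in electronic energy, raises the barrier, counted from the reactant at its lowest located minimum, by 1.1 kcal/mol.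

Last, where does the step lead? The step shows a reaction energy that comes to -52.1 kcal/mol in electronic energy between the minima at the two ends of the path at B3LYP-D3(BJ)/def2-SVP in the gas phase. The step has a reaction energy that comes to -54.5 kcal/mol in electronic energy between the minima at the two ends of the path at ωB97M-V/def2-TZVP//B3LYP-D3(BJ)/def2-SVP in the gas phase.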